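`[H]/[N:3]=[CH:2]/C=C.C[O:9][CH3:6]`

Take the atoms C6, N3, O9 and C2 in `[H]/[N:3]=[CH:2]/C=C.C[O:9][CH3:6]>>C=C[CH:2]([NH:3][CH3:6])[O:9]C`: which bonds between them have to be made and broken? The steps classed with this one are steps that start from two molecules, taken from a public data set and computed anew; they share one pattern of bonds with it: a carbon-nitrogen bond forms, a carbon-oxygen bond forms, a carbon-oxygen bond breaks and a carbon-nitrogen double bond becomes a single bond. Membership goes by the changing bonds and by which of them share an atom, not by what else the molecules bear; the largest member has 10 non-hydrogen atoms.

Now read the two molecules you start from. One is a small imine, `[H]/[N:3]=[CH:2]/C=C`: N3 bears one hydrogen and a double bond to C2, and C2 bears one hydrogen and a vinyl group. The other is dimethyl ether, `C[O:9][CH3:6]`: O9 stands between two methyl groups, and the carbon of one of them is C6. Which bond gives way? C6-O9 breaks, and that methyl group leaves the oxygen. Where does it go? C6-N3 forms, and the methyl group ends up on the imine nitrogen. What becomes of the oxygen? O9-C2 forms, and the oxygen takes its remaining methyl group to the imine carbon. C2-N3 drops to a single bond. At the saddle point the reacting atoms form a ring of four atoms: C6, N3, C2 and O9. What is new in the product, `C=C[CH:2]([NH:3][CH3:6])[O:9]C`? C2 now bears a methoxy group beside N3, the vinyl group and its hydrogen, and N3 now bears a methyl group beside its hydrogen and C2.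

Barriers from the separated molecules, in electronic energy, in the gas phase, on geometries optimised at B3LYP-D3(BJ)/def2-SVP. 80.4 kcal/mol at M06-2X/def2-TZVP, 77.2 kcal/mol at ωB97M-V/def2-TZVP: this step's barrier moves by -3.2 kcal/mol between the two. Of its class 70 steps are computed alike: for them that move has a median of -2.6 kcal/mol, and eight of ten lie between -3.7 kcal/mol and -1.7 kcal/mol: this step lies inside that span. For a next step of this class computed alike: add the class's median to the barrier at M06-2X/def2-TZVP and allow for 1.1 kcal/mol: in eight of ten or more of these steps the sum lay that near the barrier at ωB97M-V/def2-TZVP. If nothing is added, this step's barrier at M06-2X/def2-TZVP is 3.2 kcal/mol off the one at ωB97M-V/def2-TZVP; once the median is added the distance is 0.6 kcal/mol (the sum: 77.8 kcal/mol): within the allowance. This step is itself among the 70 steps counted.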